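Start with the drawing, because everything on this molecule happens around one small ring: `C=[C:7]1[O:1][C:4](=O)[C@@:2]1(C)C(F)(F)F`. The ring is four-membered, with three carbons and one oxygen. C2 is the crowded corner of the drawing in plain counting terms: it carries a methyl group and a trifluoromethyl group, and it is bonded to C4 and C7 in the ring. C4 is a carbonyl carbon, with its outer oxygen pointing nowhere in particular as far as the drawing goes, and it is joined to the ring oxygen O1. O1 links on to C7, and C7 carries a double bond to a methylene end.

A ring like this can be cut across in two ways, and each way breaks two ring bonds. The first way is the loss of carbon dioxide: `C=[C:7]1[O:1][C:4](=O)[C@@:2]1(C)C(F)(F)F>>C=[C:7]=[C:2](C)C(F)(F)F.O=[C:4]=[O:1]`. On this path C2-C4 and O1-C7 break. The other two ring bonds stay, and on this path C2-C7 rises to a double bond and C4-O1 rises to a double bond. The pieces that leave are an allene and carbon dioxide. The second way is the loss of a ketene: `C=[C:7]1[O:1][C:4](=O)[C@@:2]1(C)C(F)(F)F>>C=[C:7]=[O:1].C[C:2](C(F)(F)F)=[C:4]=O`. On this path C2-C7 and C4-O1 break, while C2-C4 rises to a double bond and O1-C7 rises to a double bond. Both pieces that leave are ketenes, and the groups from C2 stay on one of them.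

A forecaster reasoned from the drawings alone. It thought that the groups on C2 would tilt the two cuts in opposite ways. The forecaster reasoned that C4-O1 would loosen easily on the ketene path and that the trifluoromethyl group would support negative charge on the carbon skeleton. It expected the ketene bearing that group to be unusually stable. For the carbon dioxide path the forecaster reasoned that C2 would take on cationic character as C2-C4 loosened. It thought that a trifluoromethyl group on such a carbon would be strongly destabilizing. The forecaster judged that the stability of carbon dioxide would only partly offset that penalty. The forecaster expected that the loss of a ketene path would have the lower barrier, and it guessed a size for the gap.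

From here on, energies are given in electronic energy at ωB97M-V/def2-TZVP//B3LYP-D3(BJ)/def2-SVP in the gas phase, unless something else is named, and a barrier is counted from the reactant at its lowest located minimum. On the order of the two barriers: the blind forecast that the loss of a ketene path would have the lower barrier does not hold: the barrier in electronic energy above the reactant at its lowest located minimum at ωB97M-V/def2-TZVP//B3LYP-D3(BJ)/def2-SVP in the gas phase on the loss of carbon dioxide path, 51.7 kcal/mol, is lower than that on the loss of a ketene path, 54.6 kcal/mol. The blind forecast of 8.0 kcal/mol for the gap by which the loss of a ketene path would lie below the other, both barriers taken in electronic energy above the reactant at its lowest located minimum at ωB97M-V/def2-TZVP//B3LYP-D3(BJ)/def2-SVP in the gas phase, came out 10.9 kcal/mol too large.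

Next, the bonds at each saddle point, and for these bond orders are Wiberg bond orders in the IAO basis and charges are IAO charges, at B3LYP-D3(BJ)/def2-SVP. In the calculation, C2-C4 has made 49% of its change in bond order at the transition state of the loss of carbon dioxide path, and O1-C7 has made 76% of its change in bond order. Put side by side on that path, at the transition state of the loss of carbon dioxide path, C2-C4 is less advanced than O1-C7. On the other path, C2-C7 has made 40% of its change in bond order at the transition state of the loss of a ketene path, and C4-O1 has made 85% of its change in bond order. The same comparison there reads out as follows in the structure: at the transition state of the loss of a ketene path, C2-C7 is less advanced than C4-O1. For the position along the path, the transition state is late in both paths.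

Now the separated molecules on the far side of each cut: the reaction energy in electronic energy between the separate, relaxed molecules of the two sides at ωB97M-V/def2-TZVP//B3LYP-D3(BJ)/def2-SVP in the gas phase on the loss of carbon dioxide path, -0.7 kcal/mol, is lower than that on the loss of a ketene path, 27.7 kcal/mol. Back at the two barriers, the loss of carbon dioxide path is favoured over the loss of a ketene path, of the paths computed, and the barrier in electronic energy above the reactant at its lowest located minimum at ωB97M-V/def2-TZVP//B3LYP-D3(BJ)/def2-SVP in the gas phase of the loss of carbon dioxide path lies 2.9 kcal/mol below that of the loss of a ketene path. For a second look at the same two paths, the barrier in electronic energy above the reactant at its lowest located minimum at B3LYP-D3(BJ)/def2-SVP in the gas phase on the loss of carbon dioxide path, 48.4 kcal/mol, is lower than that on the loss of a ketene path, 53.2 kcal/mol.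

What differs atom by atom around the ring? Begin at the carbon with the two groups: the charge on C2 at the transition state of the loss of a ketene path, -0.13 e, is more positive than that at the transition state of the loss of carbon dioxide path, -0.17 e. By these charges, the forecaster's guess that C2 would take on cationic character on the carbon dioxide path does not hold. Moving to the carbonyl carbon, the charge on C4 at the transition state of the loss of carbon dioxide path, 0.60 e, is more positive than that at the transition state of the loss of a ketene path, 0.55 e. At the ring oxygen, the charge on O1 at the transition state of the loss of a ketene path, -0.51 e, is more negative than that at the transition state of the loss of carbon dioxide path, -0.47 e. That leaves the carbon with the methylene end: the charge on C7 at the transition state of the loss of a ketene path, 0.30 e, is more positive than that at the transition state of the loss of carbon dioxide path, 0.24 e. Does the charge on C7 at the transition state go along with the barrier?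

In this pair the lower barrier in electronic energy above the reactant at its lowest located minimum at ωB97M-V/def2-TZVP//B3LYP-D3(BJ)/def2-SVP in the gas phase goes with the less positive charge on C7 at the transition state.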